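`C[c:7]1[n:10][n:1][cH:5][n:3][n:6]1.[CH:8]#[CH:4]>>C[C@@:7]12[N:10]=[N:1][C@@H:5]([N:3]=[N:6]1)[CH:4]=[CH:8]2`

`C[c:7]1[n:10][n:1][cH:5][n:3][n:6]1.CC(C)(C)[C:8]#[CH:4]>>CC(C)(C)[C:8]1=[CH:4][C@@H:5]2[N:1]=[N:10][C@@:7]1(C)[N:6]=[N:3]2`

The two reactions shown share their class: either one, taken from left to right as drawn, is a Diels-Alder reaction of an azine with an alkyne.

The single change between the two structures is the group on C8: the hydrogen member carries hydrogen there, the tert-butyl member a tert-butyl group. On the left-hand side of both members stands the same methyltetrazine, a six-membered ring of C7, N10, N1, C5, N3 and N6, with a methyl group on C7 and hydrogen on C5. Beside it stands an alkyne with its triple bond between C8 and C4, and C4 bears hydrogen in both members. On the right-hand side, each member has one bicyclic molecule, with C7 and C5 as bridgeheads joined by three two-atom bridges: N10-N1, N6-N3 and C8-C4. Two bonds are new, C7-C8 and C5-C4. No bond between labelled atoms is gone entirely. C8-C4 is a double bond on the right-hand side. N6-N3 and N10-N1 each rise to a double bond, while C7-N6, C7-N10, N3-C5 and N1-C5 each drop to a single bond. The changed group stands directly on C8, an atom whose bonds change: on the left-hand side C8 is an alkyne carbon, and on the right-hand side an alkene carbon bonded to C7, the bridgehead with the methyl group.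

Two reaction energies within 1.0 kcal/mol of each other are too close to call; otherwise the more negative one is named as the lower; what is compared throughout is the electronic reaction energy in the gas phase; a reaction energy is, for both members, the difference between the separate, relaxed molecules of the two sides, left-hand side subtracted from right-hand side; the same structures, those optimised at B3LYP-D3(BJ)/def2-SVP, are used at both levels. The hydrogen member has a reaction energy of -41.8 kcal/mol at B3LYP-D3(BJ)/def2-SVP, the tert-butyl member one of -36.0 kcal/mol; the two differ by 5.8 kcal/mol, with the hydrogen member the lower. At B3LYP-D3(BJ)/def2-TZVP the hydrogen member shows a reaction energy of -37.1 kcal/mol, the tert-butyl member one of -30.3 kcal/mol: a difference of 6.8 kcal/mol, and the hydrogen member lies lower. Subtracting the hydrogen member's reaction energy from the tert-butyl member's gives the energy of a formal exchange: the tert-butyl member's reaction forwards, the hydrogen member's backwards. Putting B3LYP-D3(BJ)/def2-TZVP in place of B3LYP-D3(BJ)/def2-SVP shifts the hydrogen member's reaction energy by +4.7 kcal/mol and the tert-butyl member's by +5.7 kcal/mol; the difference reads +5.8 kcal/mol at B3LYP-D3(BJ)/def2-SVP and +6.8 kcal/mol at B3LYP-D3(BJ)/def2-TZVP and so changes by 1.0 kcal/mol. The count for this class covers 100 pairs built from 84 reactions: one reaction energy shifts by 4.9 kcal/mol and a pair's difference by 0.6 kcal/mol (median sizes); in eight pairs out of ten the difference changes by 1.0 kcal/mol at most; a lower member is named at B3LYP-D3(BJ)/def2-SVP in 82 pairs; at B3LYP-D3(BJ)/def2-TZVP that member stays lower in 77, gives way in none, and the call is too close in 5; this pair was itself counted for the class. On a further pair from this class, take the difference as it stands at B3LYP-D3(BJ)/def2-SVP and use that value at B3LYP-D3(BJ)/def2-TZVP: eight pairs out of ten stay within 1.0 kcal/mol; the lower member stays the lower in 77 of 82 pairs that can be ranked; for a single reaction energy the median shift is 4.9 kcal/mol: at least twice a difference's 0.6 kcal/mol; what is measured is the change of level, not the error of either level. In this pair the difference changes by 1.0 kcal/mol, within the rule's 1.0 kcal/mol; the hydrogen member stays the lower member, at B3LYP-D3(BJ)/def2-SVP and at B3LYP-D3(BJ)/def2-TZVP.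

How often such an estimate holds was counted on some computed cases of the class; for further cases it may hold less often.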